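`[CH:2]#[N+:7][CH2-:1].FC(F)(F)[C:3]1=[CH:6]CCC1`

The case starts from two partners whose drawings already identify the reacting atoms. In the first partner a chain of three atoms runs from C2 through N7 to C1. C2 bears one hydrogen and is triply bonded to N7, which carries the formal positive charge, while C1 is a methylene end with the formal negative charge. The second partner is a five-membered carbon ring with one double bond. Its alkene carbons are C3 and C6: C3 bears the trifluoromethyl group and no hydrogen, and C6 bears one hydrogen. Each of the two stands next to one of the three methylene groups of the ring. The reaction as drawn is `[CH:2]#[N+:7][CH2-:1].FC(F)(F)[C:3]1=[CH:6]CCC1>>FC(F)(F)[C@:3]12CCC[C@H:6]1[CH:2]=[N:7][CH2:1]2`.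

As drawn, from left to right, this step is a 1,3-dipolar cycloaddition of a nitrile ylide to an alkene.

Reading the two sides against each other, two bonds form: C2-C6 forms and C1-C3 forms. The product has two five-membered rings sharing one bond. That shared bond is C3-C6, which drops to a single bond. The trifluoromethyl group stays on C3, C2 is doubly bonded to N7 in the product, and the formal charges are gone.

The drawings leave open where on the path the transition state stands, how high it lies, and what energy separates the two ends of the path. In the calculation, the path has a single stage. For what comes, the level is B3LYP-D3(BJ)/def2-SVP in the gas phase, the energies are given in electronic energy and a barrier is counted from the complex of the two partners, unless something else is named. For the two forming bonds, the bond orders are of Wiberg's kind, in the IAO basis.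

The pairs to watch are C2 with C6 and C1 with C3: the point at 2% of the stretch of the path in which the bonds change has an electronic energy at B3LYP-D3(BJ)/def2-SVP in the gas phase of 3.1 kcal/mol above the complex of the two partners, with 2.75 Å for C2-C6 (bond order 0.07), 2.88 Å for C1-C3 (0.04).

Where does the transition state lie? The transition state comes at 33% of the stretch of the path in which the bonds change. How far have the two forming bonds come there? The two forming bonds have made 23% of their change in bond order at the transition state, on average: by that measure (under 40% early, over 60% late) it is early; where it lies on the way, in per cent of the stretch, is another measure. How high does the transition state stand? The calculation gives a barrier of 7.1 kcal/mol above the complex of the two partners, in electronic energy at B3LYP-D3(BJ)/def2-SVP in the gas phase. Beside it stands a barrier of 8.9 kcal/mol above the complex of the two partners, in electronic energy at ωB97M-V/def2-TZVP//B3LYP-D3(BJ)/def2-SVP in the gas phase.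

Back to C2-C6 and C1-C3, the two new bonds of the drawn product: the point at 97% of the stretch of the path in which the bonds change has an electronic energy at B3LYP-D3(BJ)/def2-SVP in the gas phase of 51.9 kcal/mol below the complex of the two partners, with 1.60 Å for C2-C6 (bond order 0.96), 1.81 Å for C1-C3 (0.87). At 97% of that stretch the path is not yet at its end: the energy there lies 15.9 kcal/mol above the minimum at the product end of the path. The step as a whole carries a -67.8 kcal/mol reaction energy between the minima at the two ends of the path, in electronic energy at B3LYP-D3(BJ)/def2-SVP in the gas phase. For steps of this kind the more reliable ωB97M-V/def2-TZVP puts the reaction energy about 8 kcal/mol lower than B3LYP-D3(BJ)/def2-SVP does, which would make it about -76 kcal/mol for this step.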